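Question: how do the two carbon-nitrogen double bonds of `C/[CH:2]=[N:3]\O.N/[N:4]=[CH:7]/N>>C[CH:2]1[N:3](O)[CH:7](N)[N:4]1N` close into a ring, how high is the barrier, and what does the transition state look like?

On seeing the structures, the forecaster thought of a ring closure of two double bonds that should be hard to carry out evenly on both sides. The forecaster reasoned that two double bonds are given up for a small ring, so the barrier should be high. It reasoned that the amino group on N4 pushes electron density onto that nitrogen (a mistake, as it is the amino group on C7 that does this), so N4 should be the attacking centre. The forecaster judged C2 to be the best site for that attack, since the hydroxyl group on N3 was thought to pull electron density away from it (probably a mistaken reason, as an oxime's hydroxyl group is a π donor towards that carbon). The contact between N4 and C2 was therefore expected to be the more developed one and already rather short. For the other contact the forecaster argued that N3 would attack only weakly and that C7 would accept poorly, so this distance should stay long. With one bond developed and the other still open, the forecaster concluded that the transition state should lie midway along the path. The assumed donation of the amino group on N4 was expected to take a little off the barrier.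

Now the structures and the calculation. As to the names, partner A is `C/[CH:2]=[N:3]\O`, which bears C2 and N3, and partner B is `N/[CH:7]=[N:4]/N`, which bears N4 and C7. As drawn, C2-N4 forms and N3-C7 forms, which gives the four-membered ring of `CC1N(N)C(N)N1O`. At the saddle point the reacting atoms make a ring of four atoms.

The geometry comes next. The optimised saddle point has a C2-N4 distance of 1.53 Å at the transition state, and at the far side of the path the same bond shows a C2-N4 distance of 1.48 Å at the product end of the path. The blind forecast of 1.95 Å for C2-N4 at the transition state came out 0.42 Å too long. The second contact is found with an N3-C7 distance of 2.46 Å, and the closed ring has an N3-C7 distance of 1.50 Å at the product end of the path. On this distance, the blind forecast of 2.30 Å for N3-C7 at the transition state came out 0.16 Å too short.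

How far have the bonds come? A word on definitions: bond orders are Wiberg bond orders in the IAO basis and charges are IAO charges, at B3LYP-D3(BJ)/def2-SVP. In these terms C2-N4 stands at 87% of its change in bond order at the transition state, while N3-C7 stands at 25% of its change in bond order. For the pair, the two forming bonds have made 56% of their change in bond order on average. Regarding the place of the saddle point on the path, the blind forecast that the transition state would be central holds: this is a central transition state.

What does reaching this geometry cost each molecule? The convention for the energies: the level is ωB97M-V/def2-TZVP//B3LYP-D3(BJ)/def2-SVP in the gas phase and the energies are given in electronic energy, unless something else is named; a barrier is counted from the complex of the two partners. In the analysis of the two fragments, the 44.4 kcal/mol of electronic energy to distort partner A, the 9.4 kcal/mol of electronic energy to distort partner B and the electronic interaction energy of -6.0 kcal/mol between them add up to the barrier of 47.8 kcal/mol in electronic energy above the separated molecules at B3LYP-D3(BJ)/def2-SVP in the gas phase.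

The ring itself is reached with a reaction energy in electronic energy between the minima at the two ends of the path at ωB97M-V/def2-TZVP//B3LYP-D3(BJ)/def2-SVP in the gas phase that comes to 7.9 kcal/mol. The climb to the saddle point is a barrier in electronic energy above the complex of the two partners at ωB97M-V/def2-TZVP//B3LYP-D3(BJ)/def2-SVP in the gas phase that comes to 54.4 kcal/mol. The blind forecast of 38.0 kcal/mol for the barrier in electronic energy above the complex of the two partners at ωB97M-V/def2-TZVP//B3LYP-D3(BJ)/def2-SVP in the gas phase came out 16.4 kcal/mol too low.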